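An acyl group walking across three carbons: that was what the forecaster thought on seeing the structures. I set them down for myself. The reactant is `C=[C:3]([C:5](C)=O)[C:6](O)=[C:9](C)C`. The product is `C=[C:3]=[C:6](O)[C:9](C)(C)[C:5](C)=O`. C5 is the carbonyl carbon of the acetyl group. In the reactant it sits on C3. In the product it sits on C9, which also carries two methyl groups. C6 bears the hydroxyl group and lies between C3 and C9.

I list the changes. C5-C3 breaks. C5-C9 forms. As drawn, C6-C9 drops to a single bond. As drawn, C6-C3 rises to a double bond. No hydrogen moves. The reacting atoms are C3, C5, C6 and C9, so the ring at the saddle point has four atoms.

Now the forecaster's line of thought. The forecaster reasoned that C5 would have to bridge C3 and C9 at once. It reasoned that a shift of a carbon group across three carbons should be electronically disfavoured as a thermal process. The migrating group would then have to pass through an awkward geometry, and the forecaster expected a high barrier from that. The forecaster thought the product should be less stable than the reactant. It argued that an allene would replace a conjugated diene and, mistakenly, that the conjugation of the enol with the acetyl carbonyl would be lost: in the reactant those two are only cross-conjugated, each being conjugated with the double bond at C3. From an endothermic step the forecaster inferred that the saddle point should lie toward the product side. The new bond was expected to be somewhat shorter there than the breaking one. Both were expected to be stretched beyond an ordinary single bond yet still within bonding range.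

I commit to that as the starting position. Now I go to the optimised geometry, bond by bond.

I begin with the bond that forms. The saddle point has C5-C9 at 2.01 Å at the transition state. On this distance, the forecast of 2.12 Å for C5-C9 is 0.11 Å longer than the calculated value and counts as a hit. For reference, the finished bond shows C5-C9 at 1.55 Å at the product end of the path.

Next the bond that breaks. It starts out with C5-C3 at 1.50 Å at the reactant end of the path. The optimised saddle point holds C5-C3 at 2.01 Å at the transition state. The forecast of 2.25 Å for C5-C3 is 0.24 Å longer than the calculated value.

Is this really the motion of the acetyl carbon between its two partners? The structure carries a single imaginary frequency of 655i cm-1. Within that mode, of the stretching of the two forming and breaking bonds in the imaginary mode, C5-C9 makes up 51%.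

Now the climb. I need a convention before I name an energy: what follows is electronic energy at ωB97M-V/def2-TZVP on geometries from B3LYP-D3(BJ)/def2-SVP in the gas phase wherever nothing else is named, with each barrier counted from the minimum at the reactant end of the path. The calculation finds a 69.9 kcal/mol barrier in electronic energy above the minimum at the reactant end of the path at ωB97M-V/def2-TZVP//B3LYP-D3(BJ)/def2-SVP in the gas phase. As for the height, the blind forecast of 42.0 kcal/mol for the barrier in electronic energy above the minimum at the reactant end of the path at ωB97M-V/def2-TZVP//B3LYP-D3(BJ)/def2-SVP in the gas phase lies 27.9 kcal/mol under the calculated value. The two ends of the path are separated by a reaction energy of 15.9 kcal/mol in electronic energy between the minima at the two ends of the path at ωB97M-V/def2-TZVP//B3LYP-D3(BJ)/def2-SVP in the gas phase.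

What remains is where the saddle point lies along the way. For that I look at bond orders, and a word on definitions comes with them: charges are IAO charges and bond orders are Wiberg bond orders in the IAO basis, at B3LYP-D3(BJ)/def2-SVP. The two bonds to C5 show a bond order of 0.44 for C5-C9 at the transition state and a bond order of 0.42 for C5-C3. The two bonds of the carbon frame show a bond order of 1.21 for C6-C3 and a bond order of 1.17 for C6-C9. Counted as progress, the two forming and breaking bonds have made 53% of their change in bond order on average. The analysis also yields a synchronicity of 0.88 at the transition state. With regard to the position, the blind forecast that the transition state would be late does not hold: the saddle point is central.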